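`CO/[CH:7]=[CH:3]/[O:2][CH2:4][C:8]#[CH:5]>>CO[C@H:7]([CH:5]=[C:8]=[CH2:4])[CH:3]=[O:2]`

`c1ccc(O/[CH:7]=[CH:3]/[O:2][CH2:4][C:8]#[CH:5])cc1>>c1ccc(O[C@@H:7]([CH:5]=[C:8]=[CH2:4])[CH:3]=[O:2])cc1`

Taken from left to right as drawn, the one reaction is a propargyl Claisen-type [3,3]-sigmatropic rearrangement to an allene and so is the other.

The two structures differ in one group: the methoxy member has a methoxy group where the phenoxy member has a phenoxy group. On both sides of each reaction that group is bonded through its own oxygen to C7, so it sits directly on an atom whose bonds change. Beyond that oxygen stand the methyl carbon of the methoxy member and the six-carbon ring of the phenoxy member.

The rest is the same in both members. The left-hand side is an open chain in which O2 links the alkene carbon C3 to the methylene carbon C4, and C4 carries an alkyne with its hydrogen on C5. The right-hand side is an aldehyde, with C7 bearing the group and an allene attached through C5.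

The right-hand side has the new bond C7-C5, and O2-C4 is gone. C3-O2 and C4-C8 are single bonds on the left-hand side and double bonds on the right-hand side. C7-C3 is double on the left-hand side and single on the right-hand side. C8-C5 is triple on the left-hand side and double on the right-hand side.

The four numbers rest on the structures optimised at B3LYP-D3(BJ)/def2-SVP, on which the harmonic frequencies are computed at the same level; one definition serves both members: right-hand side less left-hand side, taken between the reactant and the product, each at its lowest located minimum; lower means further towards the negative; at 1.0 kcal/mol or less apart, two reaction energies are too close to call; only the kind of energy changes; level and medium stay B3LYP-D3(BJ)/def2-SVP and the gas phase; each free energy is that of ideal gases at 1 atm and 298.15 K.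

In electronic energy, -23.7 kcal/mol is computed as the reaction energy of the methoxy member, -25.3 kcal/mol as that of the phenoxy member; the phenoxy member's reaction energy is the lower of the two, by 1.6 kcal/mol.

The methoxy member's reaction energy in free energy amounts to -24.9 kcal/mol, the phenoxy member's to -26.4 kcal/mol: a difference of 1.5 kcal/mol, and the phenoxy member lies lower.

The difference, the phenoxy member's reaction energy less the methoxy member's, is itself a reaction energy: that of a formal exchange, the phenoxy member's reaction run forwards and the methoxy member's run backwards.

On going from electronic energy to free energy the reaction energy of the methoxy member shifts by -1.2 kcal/mol, the one of the phenoxy member by -1.1 kcal/mol; the difference between the two changes by 0.1 kcal/mol, from -1.6 kcal/mol to -1.5 kcal/mol.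

The count for this class covers 79 pairs built from 54 reactions: a pair's difference changes by a median of 0.9 kcal/mol, against 1.2 kcal/mol for a reaction energy alone, both as sizes; in eight pairs out of ten the change is 1.5 kcal/mol or less; a lower member is named in electronic energy in 69 pairs; in free energy that member stays lower in 67, gives way in none, and the call is too close in 2; that count includes this pair.

In the case of one more pair from this class, the difference in electronic energy serves as the estimate in free energy, to within 1.5 kcal/mol eight times out of ten; in 67 of the 69 ranked pairs the lower member stays the same; the 0.9 kcal/mol of a difference compares with 1.2 kcal/mol for a reaction energy on its own: larger, though not double; the accuracy of the harmonic treatment is not what these counts test.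

In this pair the difference changes by 0.1 kcal/mol, within the rule's 1.5 kcal/mol; the phenoxy member stays the lower member, in electronic energy and in free energy.

How often such an estimate holds was counted on some computed cases of the class; for further cases it may hold less often.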